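Two molecules start this story, `[cH:2]1[cH:1][n:5][n:4][cH:9][n:11]1` and `[CH2:7]=[C:10](C)NC(C)=O`, and they can join in two ways. `[cH:2]1[cH:1][n:5][n:4][cH:9][n:11]1` is a six-membered ring with three nitrogens; going around it, the atoms run C1, C2, N11, C9, N4, N5. The carbons C1 and C9 stand opposite each other in that ring. `[CH2:7]=[C:10](C)NC(C)=O` has its carbon-carbon double bond between C10, which holds a methyl group and the amide nitrogen, and C7, a methylene end. Each ring carbon takes one end of that double bond.

The fork lies in the pairing. On path 2 the new bonds are C1-C10 and C9-C7, giving `CC(=O)N[C@@:10]1(C)[CH2:7][C@@H:9]2[N:11]=[CH:2][C@H:1]1[N:5]=[N:4]2`. On path 1 the new bonds are C1-C7 and C9-C10, giving `CC(=O)N[C@:10]1(C)[CH2:7][C@H:1]2[CH:2]=[N:11][C@@H:9]1[N:4]=[N:5]2`. Seen from the amide side, C10 ends up bonded to C1 on path 2 and to C9 on path 1. The remaining changes are shared: C10-C7 drops to a single bond, N5-N4 rises to a double bond, and C2-N11 rises to a double bond.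

Three questions stand open. How far have the new bonds come at each transition state, and are the two bonds of a pair equally advanced? How high is each barrier? And what separates the two transition states?

Throughout, the bond orders are of Wiberg's kind, in the IAO basis and the charges are IAO charges, at B3LYP-D3(BJ)/def2-SVP. Take path 2: on average the two forming bonds stand at 41% of their change in bond order at the transition state of path 2. Within that pair, at the transition state of path 2, C1-C10 is less advanced than C9-C7, and the same structure has a synchronicity of 0.63 at the transition state of path 2. Then path 1, where on average the two forming bonds stand at 42% of their change in bond order at the transition state of path 1. Here C1-C7 is further along than C9-C10 at the transition state of path 1, and the optimised structure has a synchronicity of 0.68 at the transition state of path 1. Setting the two side by side, the mean share of their change in bond order that the two forming bonds have made at the transition state of path 2, 41%, and that at the transition state of path 1, 42%, are about the same. As for the position along the path, the transition state is central in both paths.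

Now the heights. For everything that comes next, unless something else is named, an energy here is an electronic energy at ωB97M-V/def2-TZVP on geometries from B3LYP-D3(BJ)/def2-SVP in the gas phase, and a barrier is counted from the separated molecules. For the products, the reaction energy in electronic energy between the separate, relaxed molecules of the two sides at ωB97M-V/def2-TZVP//B3LYP-D3(BJ)/def2-SVP in the gas phase on path 2, -17.3 kcal/mol, and that on path 1, -17.3 kcal/mol, are about the same. For the transition states, the calculation finds that from path 2 to path 1 the barrier in electronic energy above the separated molecules at ωB97M-V/def2-TZVP//B3LYP-D3(BJ)/def2-SVP in the gas phase goes up by 2.6 kcal/mol, from 18.5 kcal/mol to 21.1 kcal/mol. Path 2 is favoured over path 1, of the paths computed. Repeating the comparison, the barrier in electronic energy above the separated molecules at B3LYP-D3(BJ)/def2-SVP in the gas phase on path 2, 14.0 kcal/mol, is lower than that on path 1, 15.9 kcal/mol.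

Next come the charges on the four carbons that are bonding. On path 2 the two ends of the former double bond, C10 and C7, carry a charge of 0.17 e on C10 at the transition state of path 2 and a charge of -0.30 e on C7. On path 1 the same two carbons carry a charge of 0.15 e on C10 at the transition state of path 1 and a charge of -0.29 e on C7. On the ring side, the charge on C1 at the transition state of path 2, -0.12 e, is more negative than that at the transition state of path 1, -0.04 e, and the charge on C9 at the transition state of path 2, 0.09 e, is more positive than that at the transition state of path 1, 0.02 e.

Does the barrier go along with the charge on C9 here?

In this pair the lower barrier in electronic energy above the separated molecules at ωB97M-V/def2-TZVP//B3LYP-D3(BJ)/def2-SVP in the gas phase goes with the more positive charge on C9 at the transition state.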